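`CCC[C:4]#[N+:2][CH-:5]/[CH:6]=[N:1]/C`

A propyl group sits on C4 and a methyl group on N1 in the step `CCC[C:4]#[N+:2][CH-:5]/[CH:6]=[N:1]/C>>CCC[c:4]1[n:2][cH:5][cH:6][n:1]1C`. The step drawn here, read from left to right, is a ring closure of a C-imidoyl nitrile ylide to an imidazole. On the left stands an open chain, neutral overall, with formal charges on two neighbouring atoms: plus on N2, minus on C5. C4 is triple-bonded to N2 and carries no hydrogen; C5 and C6 each carry one hydrogen, and C6 is double-bonded to N1. On the right stands a ring of five atoms, three carbons and two nitrogens, with no formal charge on any atom. C4-N1 is the one new bond, joining the two ends of the chain C4, N2, C5, C6, N1, and no bond is gone. With localised bonds written in the ring, C6-N1 drops to a single bond, C5-C6 rises to a double bond, and the triple bond C4-N2 becomes a double bond. By reaction energy is meant the difference between the reactant and the product, each at its lowest located minimum; the two levels differ in how the energy is computed, not in the structures: the geometries are those of B3LYP-D3(BJ)/def2-SVP; all energies are electronic energies in the gas phase. From M06-2X/def2-TZVP to ωB97M-V/def2-TZVP this step's reaction energy goes from -63.5 kcal/mol to -65.1 kcal/mol: a shift of -1.6 kcal/mol. Over 77 counted steps of this class, the median shift is -1.7 kcal/mol and eight of ten fall between -2.6 kcal/mol and -1.3 kcal/mol; this step, one of those counted, lies inside that span. Given a further step of the class, its reaction energy at M06-2X/def2-TZVP less 1.7 kcal/mol stands for the one at ωB97M-V/def2-TZVP, with a margin of 0.9 kcal/mol, that span's farthest reach from its median; such a margin covers the move from one level to the other and says nothing of the error left at the second; 0.9 kcal/mol of margin on a median of 1.7 kcal/mol is more than half: what carries to a further step is the direction of the shift more than its size. On this step: -63.5 kcal/mol less 1.7 kcal/mol gives -65.2 kcal/mol, where ωB97M-V/def2-TZVP gives -65.1 kcal/mol; the two values lie 0.1 kcal/mol apart, inside the margin; taken over unchanged, the value at M06-2X/def2-TZVP would lie 1.6 kcal/mol from the one at ωB97M-V/def2-TZVP.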